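Let me start with what is drawn. The diene is `FC(F)(F)[C:3]([CH:2]=[CH2:4])=[CH2:6]`. Its trifluoromethyl group stands on C3, an inner carbon. C3 is bonded to C2 and to the methylene end C6, and C2 carries the other methylene end, C4. The dienophile is `O=C[C:5](F)=[CH2:8]`. C5 carries a fluorine and a formyl group, and C8 is a plain methylene end.

Two new bonds must join these molecules, and I see two ways to pair the ends. In the meta connection, C4-C8 forms and C6-C5 forms: `FC(F)(F)[C:3]([CH:2]=[CH2:4])=[CH2:6].O=C[C:5](F)=[CH2:8]>>O=C[C@@:5]1(F)[CH2:6][C:3](C(F)(F)F)=[CH:2][CH2:4][CH2:8]1`. In the para connection, C4-C5 forms and C6-C8 forms: `FC(F)(F)[C:3]([CH:2]=[CH2:4])=[CH2:6].O=C[C:5](F)=[CH2:8]>>O=C[C@:5]1(F)[CH2:4][CH:2]=[C:3](C(F)(F)F)[CH2:6][CH2:8]1`. Either way, C2-C3 rises to a double bond, while C3-C6 and C4-C2 drop to single bonds. The double bond between C5 and C8 drops to a single bond too. Each connection comes in an exo and an endo form, named by the formyl group. That gives me four paths: exo meta, exo para, endo para and endo meta. In each of them the reacting atoms form a ring of six atoms.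

From the structures alone, a forecaster expected a ranking of the four. The forecaster reasoned that the aldehyde group and the fluorine would make C8 the electron-poor end that leads the bond formation. The forecaster thought that the trifluoromethyl group would deplete C6 beyond C4. It reasoned that the richer end C4 should pair with C8, which would give the meta connection. It argued that the para paths would put electron-poor C6 against electron-poor C8, and that this would be less favorable. The forecaster expected that endo would edge out exo in both connections because the aldehyde would gain overlap with the developing pi system of C2 and C3. The forecaster judged that the choice of connection would count for more than endo against exo.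

Unless something else is named, barriers are counted from the separated molecules and given in electronic energy, in the gas phase, at ωB97M-V/def2-TZVP//B3LYP-D3(BJ)/def2-SVP. The blind forecast that the barriers would rise in the order the endo meta path, the exo meta path, the endo para path and the exo para path stays open: the calculation does not settle it: in rising order of the barrier in electronic energy above the separated molecules at ωB97M-V/def2-TZVP//B3LYP-D3(BJ)/def2-SVP in the gas phase: the endo para path, 16.3 kcal/mol, and the exo meta path, 16.4 kcal/mol, and the exo para path, 16.4 kcal/mol, and the endo meta path, 16.5 kcal/mol, about the same.

I set the two para paths side by side. The barrier in electronic energy above the separated molecules at ωB97M-V/def2-TZVP//B3LYP-D3(BJ)/def2-SVP in the gas phase of the endo para path and that of the exo para path lie 0.1 kcal/mol apart, which counts as about the same. The endo para path and the exo para path lie too close to name a winner. Across all four, I count a range of 0.2 kcal/mol between the lowest and the highest value of the barrier in electronic energy above the separated molecules at ωB97M-V/def2-TZVP//B3LYP-D3(BJ)/def2-SVP in the gas phase in the series.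

Now I look inside the transition states. Charges are IAO charges and bond orders are Wiberg bond orders in the IAO basis, at B3LYP-D3(BJ)/def2-SVP. The transition state is early in all four paths.

I begin with the exo meta path. C4-C8 has made 44% of its change in bond order at the transition state of the exo meta path, and C6-C5 has made 23% of its change in bond order. At the transition state of the exo meta path, C6-C5 is less advanced than C4-C8. Then the endo meta path. C4-C8 has made 44% of its change in bond order at the transition state of the endo meta path, and C6-C5 has made 21% of its change in bond order.

I move to the other connection, with its other pair of bonds. C4-C5 has made 19% of its change in bond order at the transition state of the exo para path, and C6-C8 has made 45% of its change in bond order. C6-C8 is further along than C4-C5 at the transition state of the exo para path. Then the endo para path. C4-C5 has made 19% of its change in bond order at the transition state of the endo para path, and C6-C8 has made 45% of its change in bond order.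

What about the charges? I compare the two diene ends across the paths. In rising order of the charge on C4 at the transition state: the endo para path, -0.27 e, and the exo para path, -0.26 e, about the same; the endo meta path, -0.23 e, and the exo meta path, -0.23 e, about the same. In rising order of the charge on C6 at the transition state: the endo meta path, -0.26 e, and the exo meta path, -0.26 e, about the same; the endo para path, -0.23 e, and the exo para path, -0.23 e, about the same.

On the dienophile carbons, I find C8 with a charge of -0.28 e at the transition state of the exo meta path and C5 with a charge of 0.24 e. For the same two carbons, I also find C5 with a charge of 0.25 e at the transition state of the exo para path and C8 with a charge of -0.28 e.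

Now the products, the six-membered rings as drawn. In rising order of the reaction energy in electronic energy between the separate, relaxed molecules of the two sides at ωB97M-V/def2-TZVP//B3LYP-D3(BJ)/def2-SVP in the gas phase: the endo para path, -52.6 kcal/mol, and the exo para path, -52.6 kcal/mol, and the endo meta path, -52.4 kcal/mol, and the exo meta path, -52.4 kcal/mol, about the same.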